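Question: how does the ring-forming step `Fc1ccc([C:8]#[N+:5][O-:1])cc1.C[C:3](Br)=[CH2:7]>>C[C@:3]1(Br)[O:1][N:5]=[C:8](c2ccc(F)cc2)[CH2:7]1` proceed, what does its transition state look like, and how high is its barrier?

Start from the drawn structures. Partner A is `[O-:1][N+:5]#[C:8]c1ccc(F)cc1`, which bears O1, N5 and C8, and partner B is `[CH2:7]=[C:3](C)Br`, which bears C3 and C7. C8 carries the para-fluorophenyl ring and is triply bonded to N5, which bears a formal positive charge, while O1 bears a formal negative one. In the other molecule C7 is an unsubstituted methylene end, and C3 holds a methyl group and a bromine atom. Two bonds form: C8-C7 forms and O1-C3 forms. The product `C[C@@:3]1(Br)[CH2:7][C:8](c2ccc(F)cc2)=[N:5][O:1]1` is a ring of five atoms in which C3 has four different neighbours.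

What would one expect from this alone? The forecaster reasoned that the carbon-carbon bond is made at the open end of the alkene, where it thought the orbital coefficient is greater, so this bond should be the further along at the saddle point. The forecaster judged the oxygen-carbon contact to be the weaker interaction, and it reasoned that the methyl group and the bromine on C3 stand in its way, so this distance should stay the longer one. For the barrier, the forecaster argued that the aryl group would damp the reactivity of the oxide. The forecaster thought that the bromine would partly offset the methyl group, and it expected the double substitution at C3 to add to the climb.

Now the saddle point, where the reacting atoms form a ring of five. The optimised structure has C8-C7 at 2.19 Å and O1-C3 at 2.40 Å at the transition state. On the carbon-carbon distance, the forecast of 2.15 Å for C8-C7 came out 0.04 Å too short, which counts as a hit. For the contact to oxygen: the forecast of 2.40 Å for O1-C3 came out exactly right, which counts as a hit.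

How far has each bond come? A note on definitions: charges are IAO charges and bond orders are Wiberg bond orders in the IAO basis, at B3LYP-D3(BJ)/def2-SVP. By this count C8-C7 has made 31% of its change in bond order at the transition state, and O1-C3 has made 19% of its change in bond order. Along the path O1-C3 lags behind C8-C7. The blind forecast that C8-C7 would be further along than O1-C3 at the transition state has the numbers leaning in its favour: they put C8-C7 ahead, though not by enough on every measure for a firm call. As to its place between the two ends, this is an early transition state, and the path runs in one stage.

What does it cost to reach this point? The convention comes in here: barriers are counted from the separated molecules; unless something else is named they are given in electronic energy, in the gas phase, at ωB97M-V/def2-TZVP//B3LYP-D3(BJ)/def2-SVP. The calculation finds a 14.9 kcal/mol barrier in electronic energy above the separated molecules at ωB97M-V/def2-TZVP//B3LYP-D3(BJ)/def2-SVP in the gas phase. Regarding that height, the blind forecast of 14.0 kcal/mol for the barrier in electronic energy above the separated molecules at ωB97M-V/def2-TZVP//B3LYP-D3(BJ)/def2-SVP in the gas phase came out 0.9 kcal/mol too low, which counts as a hit. Which molecule pays for being bent into shape? Here the electronic distortion energy of partner B at B3LYP-D3(BJ)/def2-SVP in the gas phase, 5.2 kcal/mol, is smaller than that of partner A, 18.2 kcal/mol. Set against this cost is an electronic interaction energy of -13.6 kcal/mol between the two distorted partners at the transition state at B3LYP-D3(BJ)/def2-SVP in the gas phase. The step ends at a -53.9 kcal/mol reaction energy in electronic energy between the separate, relaxed molecules of the two sides at ωB97M-V/def2-TZVP//B3LYP-D3(BJ)/def2-SVP in the gas phase.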